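What has to break, and what has to change, when this molecule reacts: `N#C[C:4]1(C#N)[CH2:6][N:3]1c1ccc(-c2ccc(F)cc2)cc1>>N#C[C-:4](C#N)[N+:3](c1ccc(-c2ccc(F)cc2)cc1)=[CH2:6]`?

The step drawn here, read from left to right, is a ring opening of an aziridine to an azomethine ylide.

Take the bonds by their labels. C4-C6 breaks, and N3-C6 rises to a double bond. Those are the two changes in the drawing. No bond forms between atoms that are apart in the reactant, and reactant and product contain the same atoms.

Now look at what carries those bonds. The reactant is an aziridine, a three-membered ring of one nitrogen and two carbons. The ring atoms are N3, C4 and C6. N3 is bonded to both ring carbons and has one substituent outside the ring, an aryl group. That group is a benzene ring joined to N3 through one of its carbons, with a second benzene ring at its para position, and the second ring has a fluorine at its own para position. N3 carries no hydrogen. C4 is a quaternary carbon: besides its ring bonds, it bears two cyano groups. C6 is a methylene carbon, with two hydrogens and its two ring bonds. The two ring carbons therefore differ as drawn: one holds both cyano groups, and the other holds hydrogens. None of the bonds in the aryl group or the cyano groups changes.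

In the product the ring is open. N3 now bears a formal positive charge and a double bond to C6, which is a methylene end. C4 bears a formal negative charge beside its two cyano groups and remains bonded to N3.

Both barriers are electronic energies in the gas phase, counted from the reactant at its lowest located minimum, on geometries from B3LYP-D3(BJ)/def2-SVP.

24.3 kcal/mol at B3LYP-D3(BJ)/def2-SVP, 24.9 kcal/mol at B3LYP-D3(BJ)/def2-TZVP: this step's barrier moves by +0.6 kcal/mol between the two.

For that change the class's median is +0.6 kcal/mol over 57 steps computed alike; eight of ten lie between 0.0 kcal/mol and +0.6 kcal/mol; this step lies at the upper edge of that span.

What to allow for on a next step of this class computed alike: 0.6 kcal/mol around the barrier at B3LYP-D3(BJ)/def2-SVP with the class's median added, as in eight of ten or more of these steps.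

On this step itself 24.3 kcal/mol with the median added gives 24.9 kcal/mol, 0.0 kcal/mol from the 24.9 kcal/mol at B3LYP-D3(BJ)/def2-TZVP: within that allowance. On the same geometries the more reliable ωB97M-V/def2-TZVP gives this step a barrier of 32.4 kcal/mol.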